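In `CC(C)(C)[N+:4](=[CH2:10])[CH-:9][CH:7]=[C:6](C)[CH3:5]>>CC(C)(C)[N:4]([CH3:10])/[CH:9]=[CH:7]\[C:6](C)=[CH2:5]`, the hydrogen H5 sits on C5, a methyl carbon attached to C6, and C6 carries a second methyl group beside it. The receiving carbon C10 is attached to N4, which also carries a tert-butyl group.

As drawn, from left to right, this step is a [1,6] shift of hydrogen from a methyl group, cis to the dipole on the far carbon of the vinyl group, to the methylene end of a vinyl azomethine ylide, giving an N-methyl-1-aminodiene.

What is the molecule on the left? It is an uncharged ylide with a formal plus charge on N4 and a formal minus charge on C9. N4 is double-bonded to C10 and single-bonded to C9. From C9, a single bond runs to C7, and C7 is double-bonded to C6. C9 and C7 each carry one hydrogen.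

What is the molecule on the right? It is an uncharged amine, with no formal charge on any atom. N4 carries the tert-butyl group, C10 as a methyl group, and C9. On the C7-C9 double bond, N4 and C6 stand cis, and C5 is now a terminal methylene carbon.

Which bonds are new, and which are gone? H5-C10 forms and H5-C5 breaks, as H5 passes from C5 to C10. C5-C6 rises to a double bond, and C7-C9 rises to a double bond. C6-C7 drops to a single bond, and N4-C10 drops to a single bond.

Both levels are run on one set of geometries, from B3LYP-D3(BJ)/def2-SVP; reaction energies are differences between the reactant and the product, each at its lowest located minimum; all energies are electronic energies in the gas phase. This step's reaction energy is -22.4 kcal/mol at M06-2X/def2-TZVP and -24.3 kcal/mol at ωB97M-V/def2-TZVP; that is a shift of -1.9 kcal/mol. Over 127 counted steps of this class, the shift has a median of -1.7 kcal/mol, eight of ten from -2.6 kcal/mol to -1.0 kcal/mol; this step, one of those counted, lies inside that span. For a further step in this class, take 1.7 kcal/mol off the value at M06-2X/def2-TZVP, and the result estimates that step's reaction energy at ωB97M-V/def2-TZVP, give or take 0.9 kcal/mol, that span's farthest reach from its median; that margin is on the change of level alone; a margin of more than half the median (0.9 kcal/mol on 1.7 kcal/mol) leaves the sign of the shift settled in eight cases of ten and its size open between -2.6 kcal/mol and -1.0 kcal/mol: what carries over is which way, not how far. For this step the rule yields -22.4 kcal/mol less 1.7 kcal/mol, that is -24.1 kcal/mol, where ωB97M-V/def2-TZVP gives -24.3 kcal/mol, a gap of 0.2 kcal/mol, inside the margin; taken over unchanged, the value at M06-2X/def2-TZVP would lie 1.9 kcal/mol from the one at ωB97M-V/def2-TZVP.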